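`C=[C:3]1[O:6][C:7](=O)[C@@:1]1(C)C(=O)N(C)C>>C=[C:3]=[C:1](C)C(=O)N(C)C.O=[C:7]=[O:6]`

`C=[C:3]1[O:6][C:7](=O)[C@@:1]1(C)c1ccccn1>>C=[C:3]=[C:1](C)c1ccccn1.O=[C:7]=[O:6]`

Read from left to right, both reactions drawn here are of one class: each is a loss of carbon dioxide from a 4-alkylidene beta-lactone to an allene.

Both reactants share the same four-membered beta-lactone ring with an exocyclic methylene group. The ring atoms run from C1 to C3, then O6, then C7, and back to C1. C3 carries the methylene group through a double bond, and C7 is the ring's carbonyl carbon. C1 is a quaternary carbon bearing a methyl group in both molecules. In the dimethylcarbamoyl member and the 2-pyridyl member alike, C1-C7 and O6-C3 break and the ring comes apart into two molecules; no bond forms between atoms that were unconnected. C1-C3 rises to a double bond, and C7-O6 rises to a double bond. The one group that is changed stands on C1, an atom that loses a bond: the dimethylcarbamoyl member has a dimethylcarbamoyl group there, attached through its carbonyl carbon, and the 2-pyridyl member has a pyridine ring, attached through the ring carbon next to nitrogen. The products are carbon dioxide, which contains C7 and O6, and an allene in which C3 stands between the methylene carbon and C1, and C1 keeps its methyl group and the changed group.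

The barriers are given in electronic energy, in the gas phase; either member's barrier starts from the reactant at its lowest located minimum; a gap is called only where it is larger than 1.0 kcal/mol; each structure is the one optimised at B3LYP-D3(BJ)/def2-SVP, whatever the level of its energy. The dimethylcarbamoyl member's barrier stands at 46.4 kcal/mol and the 2-pyridyl member's at 47.6 kcal/mol at B3LYP-D3(BJ)/def2-SVP, a gap of 1.2 kcal/mol with the dimethylcarbamoyl member as the lower. The barriers at ωB97M-V/def2-TZVP are 50.7 kcal/mol for the dimethylcarbamoyl member and 51.4 kcal/mol for the 2-pyridyl member, a gap of 0.7 kcal/mol: too close to call. Going from B3LYP-D3(BJ)/def2-SVP to ωB97M-V/def2-TZVP, the barrier of the dimethylcarbamoyl member moves by +4.3 kcal/mol, that of the 2-pyridyl member by +3.8 kcal/mol; with its sign, as the 2-pyridyl member's barrier less the dimethylcarbamoyl member's, the gap reads +1.2 kcal/mol and then +0.7 kcal/mol: a move of 0.5 kcal/mol. Across 48 counted pairs of 48 reactions in this class, a barrier's move has a median size of 3.9 kcal/mol, a gap's move one of 0.3 kcal/mol, and eight of ten gaps move by no more than 0.5 kcal/mol; counted over the 35 pairs whose gap is called at B3LYP-D3(BJ)/def2-SVP: the same order at ωB97M-V/def2-TZVP in 32, the other order in none, too close to call in 3; this pair is among those counted. When a further pair of the class is taken up, what the gap is at B3LYP-D3(BJ)/def2-SVP serves as the estimate at ωB97M-V/def2-TZVP, and eight of ten stay within 0.5 kcal/mol of that; the barriers themselves move at least twice as far: 3.9 kcal/mol in the median against 0.3 kcal/mol; how true either level is lies outside these numbers. Worked on this pair: a move of 0.5 kcal/mol, within the allowance of 0.5 kcal/mol; the dimethylcarbamoyl member has the lower barrier at B3LYP-D3(BJ)/def2-SVP; at ωB97M-V/def2-TZVP the two are too close to call.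

How often such an estimate holds was counted on some computed cases of the class; for further cases it may hold less often.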